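I start with what is drawn. One molecule is `CC(=O)/[CH:9]=[N+:7](\C)[CH2-:1]`. C9 carries an acetyl group and a hydrogen. N7 is the middle atom, with a methyl group and the formal positive charge. C1 is a bare methylene end with the formal negative charge. The other molecule is `C1CC1[CH:4]=[CH2:3]`. C4 carries the cyclopropyl ring, and C3 is the terminal methylene. The two ends of each molecule differ, so there is a fork.

One way is `CC(=O)/[CH:9]=[N+:7](\C)[CH2-:1].C1CC1[CH:4]=[CH2:3]>>CC(=O)[C@H:9]1[N:7](C)[CH2:1][C@@H:4](C2CC2)[CH2:3]1`. Here C9-C3 forms and C1-C4 forms. C9 and C4 end up apart in the ring, with C3 between them. The other way is `CC(=O)/[CH:9]=[N+:7](\C)[CH2-:1].C1CC1[CH:4]=[CH2:3]>>CC(=O)[C@H:9]1[N:7](C)[CH2:1][CH2:3][C@H:4]1C1CC1`. Here C9-C4 forms and C1-C3 forms. C9 and C4 are now bonded neighbours. Either way, C3-C4 and N7-C9 each drop to a single bond. Each product holds a five-membered ring with one nitrogen.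

Each way also comes in two shapes. In the endo shape the cyclopropyl group points to the side of the dipole's middle atom, and in the exo shape it points away from it. The exo shape gives `CC(=O)[C@H]1[C@H](C2CC2)CCN1C` for the bonded connection and `CC(=O)[C@H]1C[C@H](C2CC2)CN1C` for the apart connection. That makes four paths from the same two molecules: the endo substituted carbons apart path, the endo substituted carbons bonded path, the exo substituted carbons bonded path and the exo substituted carbons apart path.

What would one expect from the structures? The forecaster reasoned that the acetyl group would pull charge away from C9 and leave C1 as the end that leads. The forecaster expected that C1 would attack C3, the exposed end of the alkene. The cyclopropyl group should help at C4 as the bond to C9 develops. The forecaster expected that the two bonded paths would have lower barriers than the two apart paths. Between the bonded paths, the exo shape should keep the acetyl group and the cyclopropyl ring on opposite faces. The forecaster expected that the exo substituted carbons bonded path would lie lowest and the endo substituted carbons bonded path next. Between the apart paths, the endo shape should gain from an attractive contact with the cyclopropyl ring. The forecaster expected that the endo substituted carbons apart path would lie below the exo substituted carbons apart path.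

Energies are given in electronic energy at ωB97M-V/def2-TZVP//B3LYP-D3(BJ)/def2-SVP in the gas phase and a barrier is counted from the separated molecules, unless something else is named. On the four barriers: the blind forecast that the barriers would rise in the order the exo substituted carbons bonded path, the endo substituted carbons bonded path, the endo substituted carbons apart path and the exo substituted carbons apart path stays open: the calculation does not settle it: in rising order of the barrier in electronic energy above the separated molecules at ωB97M-V/def2-TZVP//B3LYP-D3(BJ)/def2-SVP in the gas phase: the exo substituted carbons bonded path, 4.9 kcal/mol, and the exo substituted carbons apart path, 5.0 kcal/mol, and the endo substituted carbons bonded path, 5.2 kcal/mol, and the endo substituted carbons apart path, 5.5 kcal/mol, about the same.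

The barrier in electronic energy above the separated molecules at ωB97M-V/def2-TZVP//B3LYP-D3(BJ)/def2-SVP in the gas phase of the exo substituted carbons bonded path and that of the exo substituted carbons apart path lie 0.1 kcal/mol apart, which counts as about the same. The exo substituted carbons bonded path and the exo substituted carbons apart path lie too close to name a winner. Across the series I have a range of 0.6 kcal/mol between the lowest and the highest value of the barrier in electronic energy above the separated molecules at ωB97M-V/def2-TZVP//B3LYP-D3(BJ)/def2-SVP in the gas phase in the series.

Now I go to the saddle points and ask how far the bonds have come. The bond orders are of Wiberg's kind, in the IAO basis, at B3LYP-D3(BJ)/def2-SVP. The transition state is early in all four paths.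

I take the endo substituted carbons apart path. C1-C4 at the transition state of the endo substituted carbons apart path, 2.25 Å, is shorter than C9-C3, 2.43 Å, and the two forming bonds have made 31% of their change in bond order on average at the transition state of the endo substituted carbons apart path.

Then the endo substituted carbons bonded path. C9-C4 at the transition state of the endo substituted carbons bonded path, 2.56 Å, is longer than C1-C3, 2.21 Å, and the two forming bonds have made 30% of their change in bond order on average at the transition state of the endo substituted carbons bonded path.

Then the exo substituted carbons bonded path. C9-C4 at the transition state of the exo substituted carbons bonded path, 2.61 Å, is longer than C1-C3, 2.19 Å, and the two forming bonds have made 28% of their change in bond order on average at the transition state of the exo substituted carbons bonded path.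

Then the exo substituted carbons apart path. C9-C3 at the transition state of the exo substituted carbons apart path, 2.42 Å, is longer than C1-C4, 2.27 Å, and the two forming bonds have made 30% of their change in bond order on average at the transition state of the exo substituted carbons apart path.

How evenly do the two forming bonds move on each path? In rising order of the synchronicity at the transition state: the exo substituted carbons bonded path, 0.73; the endo substituted carbons bonded path, 0.79; the endo substituted carbons apart path, 0.87, and the exo substituted carbons apart path, 0.89, about the same.

Now the reaction energies. I write down a reaction energy of -60.0 kcal/mol in electronic energy between the separate, relaxed molecules of the two sides at ωB97M-V/def2-TZVP//B3LYP-D3(BJ)/def2-SVP in the gas phase on the endo substituted carbons apart path. Beside it stands a reaction energy of -59.1 kcal/mol in electronic energy between the separate, relaxed molecules of the two sides at ωB97M-V/def2-TZVP//B3LYP-D3(BJ)/def2-SVP in the gas phase on the endo substituted carbons bonded path. Next comes a reaction energy of -60.7 kcal/mol in electronic energy between the separate, relaxed molecules of the two sides at ωB97M-V/def2-TZVP//B3LYP-D3(BJ)/def2-SVP in the gas phase on the exo substituted carbons bonded path. Then I note a reaction energy of -60.5 kcal/mol in electronic energy between the separate, relaxed molecules of the two sides at ωB97M-V/def2-TZVP//B3LYP-D3(BJ)/def2-SVP in the gas phase on the exo substituted carbons apart path.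

One set of barriers remains. I see a 2.2 kcal/mol barrier in electronic energy above the separated molecules at B3LYP-D3(BJ)/def2-SVP in the gas phase on the endo substituted carbons apart path. Beside it stands a 1.2 kcal/mol barrier in electronic energy above the separated molecules at B3LYP-D3(BJ)/def2-SVP in the gas phase on the endo substituted carbons bonded path. Next comes a 0.7 kcal/mol barrier in electronic energy above the separated molecules at B3LYP-D3(BJ)/def2-SVP in the gas phase on the exo substituted carbons bonded path. And I note a 2.0 kcal/mol barrier in electronic energy above the separated molecules at B3LYP-D3(BJ)/def2-SVP in the gas phase on the exo substituted carbons apart path.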